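`N#C[C:1]1=[CH:11][C@@H:5]2[CH:2]=[C:8](c3ccccc3)[C@H:3]1[CH2:6][CH2:7]2`

Start with the bonds that have to be made and broken, C5-C7, C3-C6 and C6-C7, and read them off the step as drawn: `N#C[C:1]1=[CH:11][C@@H:5]2[CH:2]=[C:8](c3ccccc3)[C@H:3]1[CH2:6][CH2:7]2>>N#C[c:1]1[cH:3][c:8](-c2ccccc2)[cH:2][cH:5][cH:11]1.[CH2:6]=[CH2:7]`. As drawn, from left to right, this step is a retro-Diels-Alder loss of an alkene from a bicyclooctadiene to an arene.

What do you have on the left? You have one bicyclic molecule with two bridgehead carbons, C3 and C5, each bearing one hydrogen. Three bridges of two carbons each join them. C1-C11 is drawn as a double bond, with the cyano group on C1 and one hydrogen on C11. C2-C8 is also drawn as a double bond, with the phenyl group on C8 and one hydrogen on C2. C6-C7 is drawn as a single bond between two methylene carbons, with C6 attached to C3 and C7 attached to C5.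

And on the right? You have two molecules. One is ethene, `[CH2:6]=[CH2:7]`, built from C6 and C7. The other is `N#C[c:1]1[cH:11][cH:5][cH:2][c:8](-c2ccccc2)[cH:3]1`, a benzene ring made up of C1, C3, C8, C2, C5 and C11 in that order around the ring. In this ring, C3 stands between the carbon with the cyano group and the carbon with the phenyl group.

Which bonds are gone? C5-C7 breaks and C3-C6 breaks, which takes the two methylene carbons away from the bridgeheads. Which bond is new? C6-C7 rises to a double bond. C3-C1, C8-C3, C5-C2 and C5-C11 are drawn single on the left, and on the right they are ring bonds of the arene, as are C1-C11 and C2-C8.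

Electronic energies in the gas phase are used throughout; each reaction energy is taken between the separate, relaxed molecules of the two sides; the geometries come from B3LYP-D3(BJ)/def2-SVP and stay the same at both levels. At B3LYP-D3(BJ)/def2-SVP this step's reaction energy is 1.5 kcal/mol; at B3LYP-D3(BJ)/def2-TZVP it is -4.8 kcal/mol, a shift of -6.3 kcal/mol; so the reaction energy changes sign with the level. In this class, with 149 steps counted, shifts run from -6.6 kcal/mol to -5.8 kcal/mol in eight cases of ten, with a median of -6.1 kcal/mol; among those counted, this step lies inside that span. For a further step in this class, take 6.1 kcal/mol off the value at B3LYP-D3(BJ)/def2-SVP, and the result estimates that step's reaction energy at B3LYP-D3(BJ)/def2-TZVP, usually to within 0.5 kcal/mol, as far as that span reaches from the median; that margin is on the change of level alone. Worked on this step, 1.5 kcal/mol less 6.1 kcal/mol makes -4.6 kcal/mol; the value computed at B3LYP-D3(BJ)/def2-TZVP is -4.8 kcal/mol, a gap of 0.2 kcal/mol, inside the margin.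

How often such an estimate holds was counted on some computed cases of the class; for further cases it may hold less often.

With the geometries unchanged, a better level, ωB97M-V/def2-TZVP, gives this step a reaction energy of +4.2 kcal/mol. In electronic energy the step is therefore uphill, not downhill.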